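Here is the step for today: `C[C:3](C#N)=[N+:6]=[N-:1].FC(F)(F)[C:5]#[N:2]>>C[C@@:3]1(C#N)[N:6]=[N:1][N:2]=[C:5]1C(F)(F)F`. Two new bonds have to be made, C3-C5 and N1-N2, and no pair of atoms comes apart. What else can you read off the drawing? C3 carries the methyl and cyano groups, and C5 carries the trifluoromethyl group. C3-N6, drawn double in `C[C:3](C#N)=[N+:6]=[N-:1]`, drops to a single bond, and C5-N2, drawn triple in `[N:2]#[C:5]C(F)(F)F`, stands double in `C[C@@:3]1(C#N)[N:6]=[N:1][N:2]=[C:5]1C(F)(F)F`. Trace the atoms C3, N6, N1, N2 and C5 and you have a drawn ring of five atoms. The step drawn here, read from left to right, is a 1,3-dipolar cycloaddition of a diazo compound to a cyano group.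

The reacting atoms at the saddle point also form a ring of five atoms. That saddle point and the minima on both sides were optimised at B3LYP-D3(BJ)/def2-SVP, and every other level you meet today is a single point on those geometries. So you have two open questions. How high is the barrier at each level? And how far does the number differ from that of the geometry's own level?

The level is B3LYP-D3(BJ)/def2-SVP in the gas phase, the energies are given in electronic energy and a barrier is counted from the separated molecules, unless something else is named. For the geometry's own level, the calculation arrives at a barrier that comes to 13.4 kcal/mol in electronic energy above the separated molecules at B3LYP-D3(BJ)/def2-SVP in the gas phase. The whole step comes with a reaction energy of -9.1 kcal/mol in electronic energy between the separate, relaxed molecules of the two sides at B3LYP-D3(BJ)/def2-SVP in the gas phase.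

Now exchange the basis set alone. What do you get? The answer is a barrier that comes to 17.0 kcal/mol in electronic energy above the separated molecules at B3LYP-D3(BJ)/def2-TZVP//B3LYP-D3(BJ)/def2-SVP in the gas phase, and the step carries a reaction energy of -4.8 kcal/mol in electronic energy between the separate, relaxed molecules of the two sides at B3LYP-D3(BJ)/def2-TZVP//B3LYP-D3(BJ)/def2-SVP in the gas phase. Set against B3LYP-D3(BJ)/def2-SVP, B3LYP-D3(BJ)/def2-TZVP//B3LYP-D3(BJ)/def2-SVP raises the barrier, counted from the separated molecules, by 3.6 kcal/mol; both barriers are in electronic energy in the gas phase.

Next comes a second functional, in the same basis set as that last single point. Here you read a barrier that comes to 15.3 kcal/mol in electronic energy above the separated molecules at PBE0-D3(BJ)/def2-TZVP//B3LYP-D3(BJ)/def2-SVP in the gas phase, beside a reaction energy of -14.5 kcal/mol in electronic energy between the separate, relaxed molecules of the two sides at PBE0-D3(BJ)/def2-TZVP//B3LYP-D3(BJ)/def2-SVP in the gas phase. Set against B3LYP-D3(BJ)/def2-SVP, PBE0-D3(BJ)/def2-TZVP//B3LYP-D3(BJ)/def2-SVP raises the barrier, counted from the separated molecules, by 1.9 kcal/mol; both barriers are in electronic energy in the gas phase.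

A third functional remains, and you can take it with each basis set. What does the split-valence basis set give? The calculation arrives at a barrier that comes to 15.8 kcal/mol in electronic energy above the separated molecules at ωB97X-D/def2-SVP//B3LYP-D3(BJ)/def2-SVP in the gas phase, with a reaction energy of -14.3 kcal/mol in electronic energy between the separate, relaxed molecules of the two sides at ωB97X-D/def2-SVP//B3LYP-D3(BJ)/def2-SVP in the gas phase. Set against B3LYP-D3(BJ)/def2-SVP, ωB97X-D/def2-SVP//B3LYP-D3(BJ)/def2-SVP raises the barrier, counted from the separated molecules, by 2.4 kcal/mol; both barriers are in electronic energy in the gas phase.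

And with the triple-zeta basis set? You now have a barrier that comes to 19.6 kcal/mol in electronic energy above the separated molecules at ωB97X-D/def2-TZVP//B3LYP-D3(BJ)/def2-SVP in the gas phase, and the step comes with a reaction energy of -10.6 kcal/mol in electronic energy between the separate, relaxed molecules of the two sides at ωB97X-D/def2-TZVP//B3LYP-D3(BJ)/def2-SVP in the gas phase. Set against B3LYP-D3(BJ)/def2-SVP, ωB97X-D/def2-TZVP//B3LYP-D3(BJ)/def2-SVP raises the barrier, counted from the separated molecules, by 6.2 kcal/mol; both barriers are in electronic energy in the gas phase.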